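How high does this step climb? Here is what we have on the board: `C(C)C[C@@H]([N:7]([C@H]1[C@@H]([C@@H](N)CC(=C1)C(=O)O)NC(=O)C)CCC[CH2:8][Br:6])CC>>O=C(O)C1C[C@H](N)[C@H]([C@@H](C=1)[N+:7]1([CH2:8]CCC1)[C@@H](CC)CCC)NC(C)=O.[Br-:6]`. As drawn, the step is a displacement of bromide by an amine of the same chain, which closes a ring.

Let us read the left side slowly. N7 carries three groups: a branched alkyl group, a carbon of a six-membered ring with one double bond, and a four-carbon chain with bromine at its terminus. That ring also bears a carboxylic acid group, a primary amino group and an acetamide group, and the acetamide group stands on the ring carbon next to the one bonded to N7. C8 is a methylene end: it holds two hydrogens, one chain carbon and Br6. Two bonds change: N7-C8 forms and C8-Br6 breaks. The product has a five-membered ring holding a positively charged nitrogen, and bromide is the second product.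

For the bond that must break, the computed structure has C8-Br6 at 1.95 Å at the reactant end of the path. How close are N7 and C8 at the saddle point, and how stretched is C8-Br6? The calculation finds lengths of 1.99 Å for N7-C8 and 2.59 Å for C8-Br6 at the transition state. Set beside those, the closed ring has an N7-C8 separation of 1.53 Å at the path's end.

How much bonding do the two partners in the exchange share at the saddle point? A word on terms: GFN2-xTB gave the Wiberg bond orders. We read a bond order of 0.38 for N7-C8 in the transition state, beside a bond order of 0.48 for C8-Br6.

Now for the height we asked about. The source of both geometries and energies is a neural network potential, OrbMol v2. For the energies, barriers start from the starting minimum, in gas-phase electronic energy, where nothing else is named. The step comes out with a barrier of 30.5 kcal/mol. And where does the step finish? For the ring closure as drawn, our numbers show a 3.7 kcal/mol reaction energy between the minima at either end, where the products stay together as an ion pair. The path was followed from a single initial conformer. The potential mimics ωB97M-V/def2-TZVPD. The uphill reaction energy belongs to the gas phase. A polar solvent stabilises the ammonium and bromide ions, and there such a ring closure runs downhill.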